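Look at the ring before anything else: `O=[c:9]1[o:3][c:6](-c2ccc(OC(F)(F)F)cc2)[n:8][s:4]1`. It has five atoms. C9 carries the carbonyl oxygen and sits between O3 and S4. C6 sits between O3 and N8 and carries the aryl ring, which has a trifluoromethoxy group in the para position.

The whole step as drawn is `O=[c:9]1[o:3][c:6](-c2ccc(OC(F)(F)F)cc2)[n:8][s:4]1>>O=[C:9]=[O:3].FC(F)(F)Oc1ccc([C:6]#[N+:8][S-:4])cc1`. The step drawn here, read from left to right, is a loss of carbon dioxide from a 1,3,4-oxathiazol-2-one to a nitrile sulfide. Two bonds break, C6-O3 and S4-C9. On the right, C9 and O3 stand in carbon dioxide, C6-N8 is drawn as a triple bond, and the drawing puts a formal positive charge on N8 and a formal negative charge on S4.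

What I want to know is how high the saddle point between these two sides stands, and how much that number depends on the level chosen. The same question goes for the reaction energy. The saddle point and the minima on both sides were optimised at B3LYP-D3(BJ)/def2-SVP, and every other level here is a single point on those geometries. Unless something else is named, an energy here is an electronic energy at B3LYP-D3(BJ)/def2-SVP in the gas phase, and a barrier is counted from the reactant at its lowest located minimum.

Start with the shifts. The next level keeps the functional of the geometry's own level and swaps the basis set. Set against B3LYP-D3(BJ)/def2-SVP, B3LYP-D3(BJ)/6-31G(d)//B3LYP-D3(BJ)/def2-SVP moves the barrier, counted from the reactant at its lowest located minimum, by 0.4 kcal/mol, which counts as about the same, both in electronic energy in the gas phase. Now comes a second functional with three basis sets in turn. In the first case, set against B3LYP-D3(BJ)/def2-SVP, M06-2X/6-31G(d)//B3LYP-D3(BJ)/def2-SVP raises the barrier, counted from the reactant at its lowest located minimum, by 7.5 kcal/mol, both in electronic energy in the gas phase. In the second, set against B3LYP-D3(BJ)/def2-SVP, M06-2X/6-311+G(d,p)//B3LYP-D3(BJ)/def2-SVP raises the barrier, counted from the reactant at its lowest located minimum, by 4.5 kcal/mol, both in electronic energy in the gas phase. In the third, set against B3LYP-D3(BJ)/def2-SVP, M06-2X/def2-TZVP//B3LYP-D3(BJ)/def2-SVP raises the barrier, counted from the reactant at its lowest located minimum, by 6.7 kcal/mol, both in electronic energy in the gas phase. A third functional comes with one basis set. Set against B3LYP-D3(BJ)/def2-SVP, ωB97X-D/6-311+G(d,p)//B3LYP-D3(BJ)/def2-SVP raises the barrier, counted from the reactant at its lowest located minimum, by 4.4 kcal/mol, both in electronic energy in the gas phase.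

Now the barriers themselves, in the same order. The geometry's own level opens with a barrier of 34.4 kcal/mol in electronic energy above the reactant at its lowest located minimum at B3LYP-D3(BJ)/def2-SVP in the gas phase. Next comes a barrier of 34.8 kcal/mol in electronic energy above the reactant at its lowest located minimum at B3LYP-D3(BJ)/6-31G(d)//B3LYP-D3(BJ)/def2-SVP in the gas phase. The second functional starts with a barrier of 41.9 kcal/mol in electronic energy above the reactant at its lowest located minimum at M06-2X/6-31G(d)//B3LYP-D3(BJ)/def2-SVP in the gas phase. Then stands a barrier of 38.9 kcal/mol in electronic energy above the reactant at its lowest located minimum at M06-2X/6-311+G(d,p)//B3LYP-D3(BJ)/def2-SVP in the gas phase. Its third basis set has a barrier of 41.0 kcal/mol in electronic energy above the reactant at its lowest located minimum at M06-2X/def2-TZVP//B3LYP-D3(BJ)/def2-SVP in the gas phase. The third functional has a barrier of 38.8 kcal/mol in electronic energy above the reactant at its lowest located minimum at ωB97X-D/6-311+G(d,p)//B3LYP-D3(BJ)/def2-SVP in the gas phase.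

And the two sides of the drawing, set against each other? The order of levels stays as before. The list opens with a reaction energy in electronic energy between the separate, relaxed molecules of the two sides at B3LYP-D3(BJ)/def2-SVP in the gas phase that comes to 15.0 kcal/mol. Next comes a reaction energy in electronic energy between the separate, relaxed molecules of the two sides at B3LYP-D3(BJ)/6-31G(d)//B3LYP-D3(BJ)/def2-SVP in the gas phase that comes to 15.6 kcal/mol. The second functional starts with a reaction energy in electronic energy between the separate, relaxed molecules of the two sides at M06-2X/6-31G(d)//B3LYP-D3(BJ)/def2-SVP in the gas phase that comes to 20.4 kcal/mol. Then stands a reaction energy in electronic energy between the separate, relaxed molecules of the two sides at M06-2X/6-311+G(d,p)//B3LYP-D3(BJ)/def2-SVP in the gas phase that comes to 16.1 kcal/mol. Its third basis set has a reaction energy in electronic energy between the separate, relaxed molecules of the two sides at M06-2X/def2-TZVP//B3LYP-D3(BJ)/def2-SVP in the gas phase that comes to 17.8 kcal/mol. The third functional has a reaction energy in electronic energy between the separate, relaxed molecules of the two sides at ωB97X-D/6-311+G(d,p)//B3LYP-D3(BJ)/def2-SVP in the gas phase that comes to 15.2 kcal/mol.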